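A: People quote several values for the barrier of one and the same step. Which one is "the barrier"?

B: Let us take a concrete step and begin with its drawing: `C=C/[CH:9]=[N+:7](/C)[O-:2].C/[N:3]=[CH:8]/CC(F)F>>C=C[C@@H:9]1[N:7](C)[O:2][C@H:8](CC(F)F)[N:3]1C`. On the left, C9 carries one hydrogen and a vinyl group and is double-bonded to N7. N7 bears a methyl group and O2, with a formal positive charge on N7 and a formal negative charge on O2. In the partner, N3 carries a methyl group and is double-bonded to C8. C8 has one hydrogen and a methylene group, and next to that methylene stands a carbon with two fluorine atoms. On the right, two bonds have formed, C9-N3 and O2-C8, and a ring of five atoms has closed through C9, N7, O2, C8 and N3. C9-N7 and N3-C8 each drop to a single bond.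

As drawn, from left to right, this step is a 1,3-dipolar cycloaddition of a nitrone to an imine.

The transition state we are discussing is endo, with the methyl group on N3 pointing to the side of N7. So there is one saddle point, and the questions are these. How high does it stand? What happens to that height as we change the kind of energy, the level, and the medium?

We need a starting convention: energies are given in electronic energy at ωB97M-V/def2-TZVP//B3LYP-D3(BJ)/def2-SVP in the gas phase and a barrier is counted from the separated molecules, unless something else is named. On that footing, the calculation finds a barrier of 13.1 kcal/mol in electronic energy above the separated molecules at ωB97M-V/def2-TZVP//B3LYP-D3(BJ)/def2-SVP in the gas phase.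

Now go through the kinds of energy one at a time. With zero-point energy included, the step has a barrier of 14.7 kcal/mol in electronic energy with zero-point energy above the separated molecules at ωB97M-V/def2-TZVP//B3LYP-D3(BJ)/def2-SVP in the gas phase. Enthalpy gives a barrier of 13.9 kcal/mol in enthalpy above the separated molecules at ωB97M-V/def2-TZVP//B3LYP-D3(BJ)/def2-SVP in the gas phase. Free energy brings us to a barrier of 28.6 kcal/mol in free energy (harmonic, 1 atm) above the separated molecules at ωB97M-V/def2-TZVP//B3LYP-D3(BJ)/def2-SVP in the gas phase.

The vibrations can also be handled differently. The treatment of low modes after Grimme gives each vibration an entropy between that of a harmonic oscillator and that of a free rotor, closer to the rotor the softer the vibration, while zero-point energy and enthalpy stay harmonic. Applied to this saddle point, it gives a barrier of 29.0 kcal/mol in free energy (low modes after Grimme, 1 atm) above the separated molecules at ωB97M-V/def2-TZVP//B3LYP-D3(BJ)/def2-SVP in the gas phase.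

The standard state is the next choice. Switching it in the harmonic treatment gives a barrier of 26.7 kcal/mol in free energy (harmonic, 1 M) above the separated molecules at ωB97M-V/def2-TZVP//B3LYP-D3(BJ)/def2-SVP in the gas phase. The same switch in the Grimme treatment gives a barrier of 27.1 kcal/mol in free energy (low modes after Grimme, 1 M) above the separated molecules at ωB97M-V/def2-TZVP//B3LYP-D3(BJ)/def2-SVP in the gas phase.

Next, keep the geometries and vary the level: the barrier in electronic energy above the separated molecules in the gas phase, always with the saddle point and the minima on both sides as optimised at B3LYP-D3(BJ)/def2-SVP, comes to 10.2 kcal/mol at B3LYP-D3(BJ)/def2-SVP, 12.2 kcal/mol at M06-2X/6-311+G(d,p), 14.0 kcal/mol at ωB97X-D/6-311+G(d,p), 16.6 kcal/mol at ωB97X-D/def2-TZVP and 13.1 kcal/mol at ωB97M-V/def2-TZVP. Each of these can be read against the level of the geometry itself. For the first of them, going from B3LYP-D3(BJ)/def2-SVP to M06-2X/6-311+G(d,p)//B3LYP-D3(BJ)/def2-SVP, in electronic energy in the gas phase, raises the barrier, counted from the separated molecules, by 2.0 kcal/mol. For the second, going from B3LYP-D3(BJ)/def2-SVP to ωB97X-D/6-311+G(d,p)//B3LYP-D3(BJ)/def2-SVP, in electronic energy in the gas phase, raises the barrier, counted from the separated molecules, by 3.8 kcal/mol. For the third, going from B3LYP-D3(BJ)/def2-SVP to ωB97X-D/def2-TZVP//B3LYP-D3(BJ)/def2-SVP, in electronic energy in the gas phase, raises the barrier, counted from the separated molecules, by 6.4 kcal/mol.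

The last thing to vary is the medium, and here going from the gas phase to a conductor-like polarizable continuum model of acetonitrile at B3LYP-D3(BJ)/def2-SVP, in electronic energy, raises the barrier, counted from the separated molecules, by 3.7 kcal/mol. Next, going from the gas phase to the SMD (solvation model based on density) continuum model of acetonitrile at B3LYP-D3(BJ)/def2-SVP, in electronic energy, raises the barrier, counted from the separated molecules, by 3.2 kcal/mol. Then going from the gas phase to a conductor-like polarizable continuum model of toluene at B3LYP-D3(BJ)/def2-SVP, in electronic energy, raises the barrier, counted from the separated molecules, by 2.0 kcal/mol. Finally, going from the gas phase to the SMD (solvation model based on density) continuum model of toluene at B3LYP-D3(BJ)/def2-SVP, in electronic energy, raises the barrier, counted from the separated molecules, by 2.2 kcal/mol.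

And where does the step lead?

The step has a -14.5 kcal/mol reaction energy in electronic energy between the minima at the two ends of the path at ωB97M-V/def2-TZVP//B3LYP-D3(BJ)/def2-SVP in the gas phase.

It also has a -6.9 kcal/mol reaction energy in electronic energy between the minima at the two ends of the path at B3LYP-D3(BJ)/def2-SVP in the gas phase.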